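`C1CC1[CH2:3][OH:5].C[CH:6]=[O:9]`

The bonds to be made are H3-C6 and H5-O9, and the bonds to be broken are H3-C3 and O5-H5, in the reaction `C1CC1[CH2:3][OH:5].C[CH:6]=[O:9]>>C1CC1[CH:3]=[O:5].C[CH2:6][OH:9]`. As drawn, from left to right, this step is an uncatalysed transfer of two hydrogens from an alcohol to a carbonyl group. The alcohol is cyclopropylmethanol, `[OH:5][CH2:3]C1CC1`, a molecule of four carbons, and the carbonyl partner is acetaldehyde, `C[CH:6]=[O:9]`, a molecule of two. In the alcohol, C3 is a methylene carbon: it bears H3, a further hydrogen that carries no label, the oxygen O5 and one carbon of a three-membered ring. O5 bears H5 and is joined to C3 by a single bond. The three ring carbons carry no labels, and none of the ring's bonds changes in this step. In acetaldehyde, C6 bears a methyl group and one hydrogen and is joined to O9 by a double bond, while O9 bears no hydrogen. No atom in any of the structures bears a formal charge. The two hydrogens have different paths: H3 passes from one carbon, C3, to another, C6, and H5 passes from one oxygen, O5, to another, O9. C3-O5 rises to a double bond and C6-O9 drops to a single bond in the same step. The products are cyclopropanecarbaldehyde, `[O:5]=[CH:3]C1CC1`, whose new double bond joins C3 to O5, with C3 now bearing one hydrogen beside the ring, and ethanol, `C[CH2:6][OH:9]`, in which C6 now bears the former H3 and O9 now bears the former H5.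

On geometries from B3LYP-D3(BJ)/def2-SVP throughout: electronic energies in the gas phase, with barriers from the separated molecules. This step's barrier reads 24.5 kcal/mol at B3LYP/def2-SVP and 20.2 kcal/mol at B3LYP-D3(BJ)/def2-SVP, a move by -4.3 kcal/mol. That move has a median of -5.1 kcal/mol in its class (92 steps computed alike) and runs from -6.5 kcal/mol to -4.1 kcal/mol in eight of ten: this step lies inside that span. What to allow for on a next step of this class computed alike: 1.4 kcal/mol around the barrier at B3LYP/def2-SVP with the class's median added, as in eight of ten or more of these steps. On this step itself 24.5 kcal/mol with the median added gives 19.4 kcal/mol, 0.8 kcal/mol from the 20.2 kcal/mol at B3LYP-D3(BJ)/def2-SVP: within that allowance; taken as it is, the barrier at B3LYP/def2-SVP misses that at B3LYP-D3(BJ)/def2-SVP by 4.3 kcal/mol; this step is itself among the 92 steps counted. This step's barrier is better taken from ωB97M-V/def2-TZVP, which on the same geometries gives 28.9 kcal/mol.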